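The structure is `C1CCCN1c1c(C)[c:7]([CH3:1])[c:9](-[c:4]2[n:5]nn[n:2]2[CH2:6]c2ccccc2)[cH:8]c1`. From the pyrrolidine ring at one end, its nitrogen leads onto a benzene ring; walking round that ring passes a carbon bearing a methyl group, then C7 with its own methyl group, and arrives at C9. There the bond C9-C4 carries a tetrazole ring, whose N2 holds a benzyl group, and this bond is the moving part. No bond forms or breaks: this is the passage of two linked aromatic rings through one plane. Next to the axis, C8 bears a hydrogen, C7 bears a methyl group, N5 is bare and N2 bears a methylene carbon. Both geometries and energies come from OrbMol v2 (a neural network potential). Going through the plane brings C7 past N5 and C8 past N2.

The forecaster began from the inequality of the two sides of the bond, noting that the neighbouring ring methyl pushed the methyl on C7 inward while N5 offered only a lone pair. The worst pairing, methyl against benzyl, was avoided in this passage, which the forecaster judged the easy one through the plane. At the start the methyl group and the substituted nitrogen flanked the bond on opposite sides, both favouring a twist, and the electron-poor tetrazole seemed to gain only a little from the donor pyrrolidine; this pointed to a strongly twisted minimum with the benzyl group swung away from the ring plane. Flattening seemed to cost two contacts: H1 pressing against N5, softened by the wide exterior angle of the five-membered ring and some electrostatic attraction, and H8 pressing against the methylene, whose hydrogens could straddle the plane with the phenyl turned perpendicular. Some angle splaying and a partial recovery of conjugation offset this cost, and the forecaster settled on a moderate barrier.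

The potential approximates ωB97M-V with def2-TZVPD. At the top the twist of one ring against the other comes to 2°; it is about 70° at the outset and about 70° at the finish. The guess of 65° for the twist at the start was about 5° too narrow. C9-C4 is 1.47 Å at the outset, 1.48 Å at the top and 1.47 Å at the finish. The angle C8-C9-C4 runs from 119° through 120° at the top to 118°. At the top, where C7 meets N5, H1···N5 is down to 2.34 Å. At the top, where C8 meets N2, H8···H6 is down to 2.00 Å. How far does the path climb? The measure is gas-phase electronic energy, from the starting minimum, unless said otherwise. The path crosses a saddle point 7.5 kcal/mol above the start in electronic energy. The path began from a single initial conformer. On the barrier in electronic energy the forecaster named 6.5 kcal/mol, which is 1.0 kcal/mol too low. The same crossing costs 8.7 kcal/mol as the free energy of activation at 298 K (Grimme's treatment of low modes). The profile also holds a barrier of 5.6 kcal/mol in electronic energy for the way back. Counted from the start, the final form is 1.9 kcal/mol higher in electronic energy. In free energy at 298 K the end lies at 1.2 kcal/mol against the start. The passage with C7 facing N2 was not computed.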